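Start with the drawing, and with the groups at its reacting atoms: `CN[C:2](=O)[CH2:1][OH:6]>>CN[CH:2]=O.[O:6]=[CH2:1]`. What do you see there? C2 is a carbonyl carbon, carrying its doubly bonded oxygen and an amide nitrogen with a methyl group on it. Next to it stands C1, a methylene carbon, and C1 carries the hydroxyl group, oxygen O6 with hydrogen H6. A carbon-hydrogen bond forms, a carbon-carbon bond breaks, a hydrogen-oxygen bond breaks and a carbon-oxygen single bond becomes a double bond: this pattern the step shares with the other members of its class, steps that start from one molecule, all from two public data sets, all recomputed at one level. Of a structure only the changing bonds, and which of them have an atom in common, decide on membership; 10 non-hydrogen atoms is the largest member's size.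

Which molecule is this, then? The reactant is a hydroxyacetamide with a methyl group on its nitrogen, and it is the one starting molecule of the step. Now take the bonds one at a time, as you would with a pencil on the drawing. Where does H6 end up? The O6-H6 bond breaks and the C2-H6 bond forms. What joins the two carbons? The C2-C1 bond, and it breaks, so the skeleton parts into two molecules. And the C1-O6 bond? It rises to a double bond. Read the atoms round in turn, C2, C1, O6, H6: at the saddle point these reacting atoms form a ring of four atoms. What is new in the products? C2 now bears a hydrogen, giving a formamide with its methyl group on nitrogen, and C1 with O6 stands as formaldehyde.

The two barriers told here count from the minimum at the reactant end of the path; in this class one molecule passes through the saddle point; all at B3LYP-D3(BJ)/def2-SVP, geometries and harmonic frequencies too, as an ideal gas at 298.15 K and 1 atm. A Gibbs free energy of activation adds to the electronic barrier the changes in zero-point energy, thermal enthalpy and, times minus the temperature, entropy. For this step the calculation gives 95.3 kcal/mol in electronic energy and 90.4 kcal/mol in free energy: its correction is -4.9 kcal/mol. By itself the entropy term is -0.5 kcal/mol: on one molecule's way to the saddle point, translation and nearly all rotation stay as they were. Four in five of 191 counted steps of the class show a correction from -6.4 kcal/mol to -3.9 kcal/mol, median -5.2 kcal/mol; this step's correction lies inside that range. For a further step of the class: its electronic barrier less 5.2 kcal/mol, margin 1.3 kcal/mol: enough in at least four of five counted steps. 95.3 kcal/mol less 5.2 kcal/mol leaves 90.1 kcal/mol; computed: 90.4 kcal/mol; the gap, 0.3 kcal/mol, lies inside the margin.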